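`COC(=O)[N-:7][N+:3](C)=[CH2:5].COC[C:1]#[CH:9]>>COC[C:1]1=[CH:9][CH2:5][N:3](C)[N:7]1C(=O)OC`

`COC(=O)[N-:7][N+:3](C)=[CH2:5].COB(OC)[C:1]#[CH:9]>>COB(OC)[C:1]1=[CH:9][CH2:5][N:3](C)[N:7]1C(=O)OC`

Each of the two reactions drawn here, read from left to right, is a 1,3-dipolar cycloaddition of an azomethine imine to an alkyne.

The two structures differ in one place, the group on C1: methoxymethyl in the methoxymethyl member, dimethoxyboryl in the dimethoxyboryl member. The azomethine imine is the same molecule in both. Its central nitrogen, N3, bears a methyl group, carries the formal positive charge and is double-bonded to the methylene carbon C5; its neighbour N7 carries the formal negative charge and bears a methoxycarbonyl group. The alkyne is terminal in both members: C9 bears a hydrogen, and C1 bears the group that is changed. In the methoxymethyl member a methylene carbon joins C1 to the oxygen of a methoxy group; in the dimethoxyboryl member C1 is bonded directly to a boron atom that holds two methoxy groups. The changed group therefore sits directly on a reacting atom, C1 being one end of a new bond. In both reactions two bonds form, C5-C9 and N7-C1. No bond breaks as drawn: C5-N3 drops to a single bond, and C9-C1, a triple bond in the alkyne, is drawn as a double bond in the product. Each product is neutral and contains a five-membered ring of two adjacent nitrogens and three carbons. On that ring N3 keeps its methyl group, N7 its methoxycarbonyl group and C9 its hydrogen, C5 is a methylene carbon, and C1 holds the methoxymethyl or the dimethoxyboryl group.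

Both members' barriers are counted from the separated molecules; at 1.0 kcal/mol or less a gap counts as too close to call; every barrier below is an electronic energy in the gas phase; each structure is the one optimised at B3LYP-D3(BJ)/def2-SVP, whatever the level of its energy.

The barriers at M06-2X/def2-TZVP are 6.0 kcal/mol for the methoxymethyl member and 3.6 kcal/mol for the dimethoxyboryl member: the two lie 2.4 kcal/mol apart, and the dimethoxyboryl member has the lower barrier.

For the methoxymethyl member the barrier at ωB97M-V/def2-TZVP is 4.7 kcal/mol, for the dimethoxyboryl member it is 2.4 kcal/mol: the two lie 2.3 kcal/mol apart, and the dimethoxyboryl member has the lower barrier.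

Going from M06-2X/def2-TZVP to ωB97M-V/def2-TZVP, the barrier of the methoxymethyl member moves by -1.3 kcal/mol, that of the dimethoxyboryl member by -1.2 kcal/mol; the gap, the dimethoxyboryl member's barrier less the methoxymethyl member's, goes from -2.4 kcal/mol to -2.3 kcal/mol: a move of 0.1 kcal/mol.

Across 158 counted pairs of 167 reactions in this class, the same change of level moves a barrier by 1.0 kcal/mol in the median and a pair's gap by 0.2 kcal/mol, sizes without sign; eight of ten gaps move by 0.3 kcal/mol or less; among the 119 pairs with a called gap at M06-2X/def2-TZVP the order is the same at ωB97M-V/def2-TZVP for 119, the other way round for none and too close to call for none; this pair is one of those counted.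

When a further pair of the class is taken up, what the gap is at M06-2X/def2-TZVP serves as the estimate at ωB97M-V/def2-TZVP, and eight of ten stay within 0.3 kcal/mol of that; against a gap's 0.2 kcal/mol, a barrier's own median move is 1.0 kcal/mol: twice as much or more; these numbers leave aside how near either level comes to the truth.

Worked on this pair: a move of 0.1 kcal/mol, within the allowance of 0.3 kcal/mol; the dimethoxyboryl member has the lower barrier at M06-2X/def2-TZVP and at ωB97M-V/def2-TZVP alike: the order holds.

How often such an estimate holds was counted on some computed cases of the class; for further cases it may hold less often.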